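What sits on the reacting atoms, as drawn: `[F:8][C:4][F:1].COc1ccc(C(C)(C)[C:3]#[CH:7])cc1>>COc1ccc(C(C)(C)[C:3]2=[CH:7][C@:4]2([F:8])[F:1])cc1`. C4 is the carbon of the carbene `[F:8][C:4][F:1]`, and its two neighbours are the fluorine atoms F8 and F1. The alkyne `[CH:7]#[C:3]C(C)(C)c1ccc(OC)cc1` has its triple bond between C3 and C7 at the end of the chain: C7 bears a hydrogen, and C3 bears a carbon with two methyl groups and a benzene ring. The benzene ring carries a methoxy group para to that carbon. The step drawn here, read from left to right, is an addition of a singlet carbene to an alkyne (a cyclopropene forms). The product side holds one molecule, `COc1ccc(C(C)(C)[C:3]2=[CH:7][C:4]2([F:8])[F:1])cc1`, which contains every atom of both reactants. Two bonds are new, C4-C7 and C4-C3, and both end at the carbene carbon. C3, C7 and C4 make up a three-membered ring. The link between C3 and C7 is a triple bond on the reactant side and a double bond in the new ring. No bond between two atoms is gone from the drawing. C4 has two neighbours on the left and four on the right: F8, F1, C3 and C7. C7 has the hydrogen and C3 as its neighbours in the alkyne, and C4 is its third neighbour in the new ring. C3 has C7 and the side-chain carbon in the alkyne, and C4 is its third neighbour in the new ring too. The comparison is of electronic energies in the gas phase; the geometries come from B3LYP-D3(BJ)/def2-SVP and stay the same at both levels; each reaction energy is taken between the separate, relaxed molecules of the two sides. This step's reaction energy is -58.7 kcal/mol at B3LYP-D3(BJ)/def2-SVP and -50.2 kcal/mol at B3LYP-D3(BJ)/def2-TZVP; that is a shift of +8.5 kcal/mol. For this class (239 counted steps), the shift has its median at +8.1 kcal/mol; +6.8 kcal/mol to +9.2 kcal/mol holds eight of ten; this step, one of those counted, lies inside that span. Given a further step of the class, add 8.1 kcal/mol to its reaction energy at B3LYP-D3(BJ)/def2-SVP to estimate the one at B3LYP-D3(BJ)/def2-TZVP, usually to within 1.3 kcal/mol (how far that span reaches from its median); such a margin covers the move from one level to the other and says nothing of the error left at the second. Worked on this step, -58.7 kcal/mol plus 8.1 kcal/mol makes -50.6 kcal/mol, where B3LYP-D3(BJ)/def2-TZVP gives -50.2 kcal/mol; the difference, 0.4 kcal/mol, is inside the margin.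

How often such an estimate holds was counted on some computed cases of the class; for further cases it may hold less often.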